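On sight of `C[S:5]Cc1ccco1.C1CC1[CH2:3][Cl:7]>>C[S@+:5](Cc1ccco1)[CH2:3]C1CC1.[Cl-:7]`, attention goes to two atoms: the sulfur S5, which carries a methyl group and a methylene group leading to a furan ring, and the carbon C3, a methylene group set between a three-membered ring and the chlorine Cl7. On the right of the arrow S5 carries three carbon groups and a formal positive charge, and Cl7 stands alone as chloride. The step drawn here, read from left to right, is a bimolecular alkylation of a sulfide by an alkyl halide to a sulfonium salt. Partner A is `C[S:5]Cc1ccco1`, which bears S5, and partner B is `[Cl:7][CH2:3]C1CC1`, which bears C3 and Cl7. The drawn change is short: S5-C3 forms and C3-Cl7 breaks.

The forecaster pictured S5 attacking C3 from the back side while the bond to Cl7 gave way. The forecaster judged sulfur to be a soft and moderately strong nucleophile. It reasoned that chloride would be a middling leaving group. The barrier in a polar continuum was thought to rest on these two traits. The three-membered ring should donate a little electron density toward C3, and it should leave the back side open. The forecaster expected that ring to bring the barrier down slightly from that of a plain alkyl chloride. The furan-bearing group should withdraw weakly, and the sulfur lone pairs should stay intact. S5 should then act like the sulfur of an ordinary dialkyl sulfide. The forecaster expected C3-Cl7 to stretch clearly beyond its normal length at the transition state. It reasoned that S5-C3 would remain long beside a finished sulfonium bond. The forecaster guessed one figure for the barrier and one for each of these two lengths. The forecaster concluded that the transition state should be central.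

The calculation locates a saddle point with a single imaginary frequency of 244i cm-1, and the path has a single stage. Partner B enters with C3-Cl7 at 1.85 Å at the reactant end of the path. The optimised structure has C3-Cl7 at 2.55 Å at the transition state. The forecast of 2.35 Å for C3-Cl7 is 0.20 Å shorter than the calculated value. On the sulfur side the same structure has S5-C3 at 2.64 Å. As for this forming bond, the forecast of 2.45 Å for S5-C3 is 0.19 Å shorter than the calculated value. The sulfonium salt stands at the other extreme, with S5-C3 at 1.84 Å at the product end of the path.

How high is this point? Before the energies come the orbitals of the two partners. Partner A has the HOMO of partner A at -6.3 eV at B3LYP-D3(BJ)/ma-def2-SVP (with p functions on hydrogen), and partner B has the LUMO of partner B at 0.0 eV at B3LYP-D3(BJ)/ma-def2-SVP (with p functions on hydrogen). The gap from the HOMO of partner A to the LUMO of partner B at B3LYP-D3(BJ)/ma-def2-SVP (with p functions on hydrogen), 6.3 eV, is smaller than the gap from the HOMO of partner B to the LUMO of partner A at B3LYP-D3(BJ)/ma-def2-SVP (with p functions on hydrogen), 7.5 eV. For the energies, what follows is electronic energy at ωB97M-V/def2-TZVP on geometries from B3LYP-D3(BJ)/ma-def2-SVP (with p functions on hydrogen) in a conductor-like polarizable continuum model of acetonitrile wherever nothing else is named, with each barrier counted from the separated molecules; the geometries were optimised in that medium too. The climb to the saddle point splits into three terms. The 0.3 kcal/mol of electronic energy to distort partner A, the 20.0 kcal/mol of electronic energy to distort partner B and the electronic interaction energy of -10.5 kcal/mol between them add up to the barrier of 9.8 kcal/mol in electronic energy above the separated molecules at B3LYP-D3(BJ)/ma-def2-SVP (with p functions on hydrogen) in a conductor-like polarizable continuum model of acetonitrile. For the barrier itself the calculation arrives at a barrier in electronic energy above the separated molecules at ωB97M-V/def2-TZVP//B3LYP-D3(BJ)/ma-def2-SVP (with p functions on hydrogen) in a conductor-like polarizable continuum model of acetonitrile that comes to 20.0 kcal/mol. The blind forecast of 24.0 kcal/mol for the barrier in electronic energy above the separated molecules at ωB97M-V/def2-TZVP//B3LYP-D3(BJ)/ma-def2-SVP (with p functions on hydrogen) in a conductor-like polarizable continuum model of acetonitrile lies 4.0 kcal/mol over the calculated value. Between the two sides of the drawn equation stands a reaction energy in electronic energy between the separate, relaxed molecules of the two sides at ωB97M-V/def2-TZVP//B3LYP-D3(BJ)/ma-def2-SVP (with p functions on hydrogen) in a conductor-like polarizable continuum model of acetonitrile that comes to -0.1 kcal/mol.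

What remains is the electronic character of the saddle point. Here by bond order is meant the Wiberg bond order in the IAO basis, by charge the IAO charge, at B3LYP-D3(BJ)/ma-def2-SVP (with p functions on hydrogen). The sulfur atom shows a charge of 0.04 e on S5 at the reactant end of the path and a charge of 0.20 e on S5 at the transition state. The chlorine atom shows a charge of -0.21 e on Cl7 at the reactant end of the path and a charge of -0.75 e on Cl7 at the transition state. In the imaginary mode the motion divides between the two bonds: of the stretching of the two forming and breaking bonds in the imaginary mode, S5-C3 makes up 49%. The saddle point itself has an S5-C3 bond order of 0.29 at the transition state and a C3-Cl7 bond order of 0.32. On the scale between the two ends, S5-C3 has covered 31% of the way to its product bond order. For the bond to chlorine, C3-Cl7 has covered 67% of the way to its product bond order. On average the two forming and breaking bonds stand at 49% of their change in bond order, and the structure has a synchronicity of 0.63 at the transition state. Now the position of the saddle point on the path. The blind forecast that the transition state would be central holds: the saddle point is central.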